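In `C[C@@:1]1(c2cccc(C#N)c2)[CH2:9][C:5](=O)[O:3]1` the reacting atoms form a four-membered ring: C1, C9, C5 and O3. C1 is a quaternary carbon. It carries a methyl group and an aryl ring with a cyano group at the meta position, and O3 joins it to C5. C9 is a methylene group lying between C1 and C5. C5 is the carbonyl carbon of the ester group, so the ring oxygen O3 is the single-bonded oxygen of that ester. The products are the ketone `C[C:1](=[O:3])c1cccc(C#N)c1` and ketene, `[CH2:9]=[C:5]=O`. To reach them, C9-C1 breaks and O3-C5 breaks. C1-O3 rises to a double bond, which gives the carbonyl group of the ketone, and C9-C5 rises to a double bond, which gives the ketene. The methyl group and the aryl ring stay on C1, and the carbonyl oxygen stays on C5, which ends as the central carbon of ketene with C9 as its methylene end.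

The forecaster reasoned that C9-C1 would be the first bond to stretch. Positive charge developing at C1 should be stabilised by the aryl ring and by the ring oxygen. The forecaster thought the cyano group would temper that stabilisation somewhat. The forecaster argued that the oxygen lone pair would outweigh this effect. Negative charge left on C9 should spread onto the ester carbonyl, and O3-C5 would then break later, once the carbon-carbon bond was largely gone. The forecaster expected a single transition state with C9-C1 substantially elongated and O3-C5 only beginning to stretch. That should place the transition state late on the path. The forecaster pictured one stage through that saddle point, with no intermediate on the way. It also guessed a value for the barrier from this kind of cycloreversion.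

For the numbers that come, energies are given in electronic energy at B3LYP-D3(BJ)/def2-SVP in the gas phase, unless something else is named, and a barrier is counted from the minimum at the reactant end of the path. For the bonds, bond orders are Wiberg bond orders in the IAO basis and charges are IAO charges.

The path can now be followed from the reactant end, with the eye on the two ring bonds that break, C9-C1 and O3-C5. 3% into the stretch of the path in which the bonds change, the electronic energy at B3LYP-D3(BJ)/def2-SVP in the gas phase stands at 15.9 kcal/mol above the minimum at the reactant end of the path; C9-C1 is 1.65 Å long (bond order 0.92), O3-C5 is 1.39 Å long (0.97).

The next thing to locate is the saddle point. Where on the path does it stand? The transition state lies at 58% of the stretch of the path in which the bonds change. Looking again at the two ring bonds, 58% into the stretch of the path in which the bonds change, the electronic energy at B3LYP-D3(BJ)/def2-SVP in the gas phase stands at 47.8 kcal/mol above the minimum at the reactant end of the path; C9-C1 is 2.41 Å long (bond order 0.29), O3-C5 is 1.62 Å long (0.59).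

How high is this saddle point? The calculation gives a barrier in electronic energy above the minimum at the reactant end of the path at B3LYP-D3(BJ)/def2-SVP in the gas phase that comes to 47.8 kcal/mol. Beside it stands a barrier in electronic energy above the minimum at the reactant end of the path at ωB97M-V/def2-TZVP//B3LYP-D3(BJ)/def2-SVP in the gas phase that comes to 54.4 kcal/mol. For the height of the climb, the blind forecast of 40.0 kcal/mol for the barrier in electronic energy above the minimum at the reactant end of the path at B3LYP-D3(BJ)/def2-SVP in the gas phase was 7.8 kcal/mol too low. The blind forecast that the transition state would be late does not hold: judged by how far the bond changes have come, the transition state is central.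

Do the two breaking bonds change in one movement or one after the other? C9-C1 reaches half of its change at 45% of the stretch of the path in which the bonds change, and O3-C5 reaches half of its change at 63% of that stretch. C9-C1 is further along than O3-C5 at the transition state. As for the sequence, the blind forecast that C9-C1 would change before O3-C5 along the path has the numbers leaning in its favour: they put C9-C1 ahead, though not by enough on every measure for a firm call.

The remaining stretch leads towards the ketone and ketene, and the two ring bonds are the things to look at once more. 96% into the stretch of the path in which the bonds change, the electronic energy at B3LYP-D3(BJ)/def2-SVP in the gas phase stands at 33.7 kcal/mol above the minimum at the reactant end of the path; C9-C1 is 2.72 Å long (bond order 0.03), O3-C5 is 2.15 Å long (0.10). The blind forecast that the path would run in one stage holds: along the path the bonds change in one stage.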